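No energy, no length and no bond order were open to the forecaster. It could see the structures, the bonds that change, the level, the medium and what was asked. So start from the structures.

The step as drawn: `CC[C:1]#[N+:2][CH2-:8].FC(F)[C:6]1=[CH:9]CCC1>>CC[C:1]1=[N:2][CH2:8][C@H:9]2CCC[C@@:6]12C(F)F`. As drawn, from left to right, this step is a 1,3-dipolar cycloaddition of a nitrile ylide to an alkene. Partner A is `[CH2-:8][N+:2]#[C:1]CC`, which bears C1, N2 and C8, and partner B is `FC(F)[C:6]1=[CH:9]CCC1`, which bears C6 and C9. In partner A, C1 carries the ethyl group, N2 stands in the middle with a formal plus charge, and C8 is a methylene end with a formal minus charge. Partner B is a five-membered ring with one double bond. The ends of that double bond are C6, which carries the difluoromethyl group, and C9, which carries one hydrogen. Two bonds form: C1-C6 and C8-C9. C6-C9 drops to a single bond, and C1-N2 drops from a triple to a double bond. The product has two five-membered rings that share an edge, and its formal charges are gone.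

Now the forecaster's line of thought. It reasoned that C8 would hold most of the charge of the dipole and be the stronger nucleophilic end, but its ranking of the nucleophilic ends is probably mistaken: in a simple nitrile ylide the stronger one is usually the nitrile carbon, here C1. The forecaster argued that the difluoromethyl group should pull electron density out of the double bond. It expected C8 to attack C9, since negative character building at C6 should be stabilized by the two fluorines. C1 would then have to reach for C6, and the forecaster judged that C1, on that same ranking, would be the weaker nucleophilic end and that C6 would be shielded by its ring and the difluoromethyl group. The forecaster expected C8-C9 to be clearly the shorter of the two at the transition state, and C1-C6 should stay long. For the barrier, the forecaster thought that a nitrile ylide would be reactive and high in energy. It expected the fluorines to bring the barrier down slightly, while the substitution at C6 should push it back up a little. The forecaster reasoned that the transition state should come early, since the dipole would be high in energy and forming two sigma bonds should release a lot of energy. It pictured both new bonds still long at that point.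

Now the calculation. The transition state has a single imaginary frequency of 270i cm-1. The path has a single stage.

Take the ethyl end of the dipole: the optimised structure has a C1-C6 distance of 2.45 Å at the transition state. The forecast of 2.55 Å for C1-C6 was 0.10 Å too long, which counts as a hit. At the methylene end the same structure shows a C8-C9 distance of 2.55 Å. The forecast of 2.20 Å for C8-C9 was 0.35 Å too short. C1-C6 at the transition state, 2.45 Å, is shorter than C8-C9, 2.55 Å. The forecast that C8-C9 would be clearly the shorter of the two does not hold. For scale, the path ends with a C1-C6 distance of 1.54 Å at the product end of the path and a C8-C9 distance of 1.55 Å. Then the motion at the top of the path. Of the stretching of the two forming bonds in the imaginary mode, C8-C9 makes up 73%.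

How far along are the two new bonds? By bond order is meant the Wiberg bond order in the IAO basis, by charge the IAO charge, at B3LYP-D3(BJ)/def2-SVP. The transition state has a C1-C6 bond order of 0.19 at the transition state and a C8-C9 bond order of 0.22. C1-C6 stands at 20% of its change in bond order, and C8-C9 stands at 22% of its change in bond order. On average the two forming bonds stand at 21% of their change in bond order. The blind forecast that the transition state would be early holds: this is an early transition state. At the transition state, C8-C9 and C1-C6 are about equally far along. Among the bonds already there, the same structure has a C6-C9 bond order of 1.62 at the transition state and a C8-N2 bond order of 1.44.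

Charge moves as well: partner A has given up 0.13 e of charge at the transition state, and partner B has taken up 0.13 e of charge at the transition state. On the frontier orbitals, the gap from the HOMO of partner B to the LUMO of partner A at B3LYP-D3(BJ)/def2-SVP, 7.0 eV, is larger than the gap from the HOMO of partner A to the LUMO of partner B at B3LYP-D3(BJ)/def2-SVP, 5.1 eV.

Now the energies. Unless something else is named, an energy here is an electronic energy with zero-point energy at B3LYP-D3(BJ)/def2-TZVP on geometries from B3LYP-D3(BJ)/def2-SVP in the gas phase and a barrier is counted from the separated molecules. Getting the partners into shape has a price: the electronic distortion energy of partner B at B3LYP-D3(BJ)/def2-SVP in the gas phase, 5.1 kcal/mol, is smaller than that of partner A, 9.4 kcal/mol. Against it stands an electronic interaction energy of -14.8 kcal/mol between the two distorted partners at the transition state at B3LYP-D3(BJ)/def2-SVP in the gas phase. Over the whole step the calculation gives a reaction energy of -60.9 kcal/mol between the separate, relaxed molecules of the two sides, in electronic energy with zero-point energy at B3LYP-D3(BJ)/def2-TZVP//B3LYP-D3(BJ)/def2-SVP in the gas phase.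

How high is the climb? In the calculation, keeping the structures of the saddle point and of the minima on both sides as B3LYP-D3(BJ)/def2-SVP gave them, the barrier in electronic energy with zero-point energy above the separated molecules in the gas phase is 8.6 kcal/mol at B3LYP/6-31G(d), 4.7 kcal/mol at ωB97M-V/def2-TZVP and 4.4 kcal/mol at B3LYP-D3(BJ)/def2-TZVP. The blind forecast of 12.0 kcal/mol for the barrier in electronic energy with zero-point energy above the separated molecules at B3LYP-D3(BJ)/def2-TZVP//B3LYP-D3(BJ)/def2-SVP in the gas phase was 7.6 kcal/mol too high. For steps of this kind the more reliable ωB97M-V/def2-TZVP puts the reaction energy about 12 kcal/mol lower than B3LYP-D3(BJ)/def2-TZVP does, which would make it about -73 kcal/mol with zero-point energy for this step.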